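`F[C:9](=[CH2:7])[CH2:8][CH2:5][C:1](Cl)=[CH2:3]`

Start with what the drawing shows you. A fluorine sits on C9 and a chlorine sits on C1. C9 carries a double bond to the methylene end C7, and C1 carries a double bond to the methylene end C3. Next to these two halogen-bearing carbons stand the inner methylene carbons: C8 is joined to C9, C5 is joined to C1, and C8 and C5 are joined to each other. Here is the step as drawn: `F[C:9](=[CH2:7])[CH2:8][CH2:5][C:1](Cl)=[CH2:3]>>F[C:9]([CH2:7][CH2:3][C:1](Cl)=[CH2:5])=[CH2:8]`. The step drawn here, read from left to right, is a Cope rearrangement. The molecules on the two sides of this step are the same, though atoms have changed places: the step is degenerate.

What changes? C7-C3 forms and C8-C5 breaks. C9-C8 rises to a double bond, and C5-C1 rises to a double bond. C7-C9 drops to a single bond, and C1-C3 drops to a single bond. Walk round C7, C9, C8, C5, C1 and C3: at the transition state these reacting atoms form a ring of six atoms, in the chair shape.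

What would you expect from the structures alone? A forecaster who saw only these structures would start from the halogens. The forecaster reasoned that fluorine on C9 and chlorine on C1 should stabilize the delocalized transition state a little. It pictured inductive withdrawal balanced against lone-pair donation at those carbons. The forecaster concluded that the barrier should be a little under that of the parent diene. The forecaster reasoned that the two sides were alike, so the saddle point should sit centrally. It expected the forming and the breaking to advance together, and it expected a single stage through one transition state.

Now to the path itself. Unless something else is named, an energy here is an electronic energy at B3LYP-D3(BJ)/def2-SVP in the gas phase and a barrier is counted from the minimum at the reactant end of the path. By bond order is meant the Wiberg bond order in the IAO basis. Keep your eye on C7-C3 and C8-C5. The point at 27% of the stretch of the path in which the bonds change has an electronic energy at B3LYP-D3(BJ)/def2-SVP in the gas phase of 24.0 kcal/mol above the minimum at the reactant end of the path, with 2.18 Å for C7-C3 (bond order 0.23), 1.66 Å for C8-C5 (0.86).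

Where does the transition state lie? The transition state is reached at 50% of the stretch of the path in which the bonds change. The blind forecast that the transition state would be central holds: at the transition state the two forming and breaking bonds stand, on average, at 50% of their change in bond order; under 40% counts as early and over 60% as late, so it is central; the per cent of the stretch measures something else, the place on the way.

How high is that saddle point? Recomputed, the climb comes out as a barrier of 37.3 kcal/mol in electronic energy above the minimum at the reactant end of the path at ωB97M-V/def2-TZVP//B3LYP-D3(BJ)/def2-SVP in the gas phase. Along the path itself stands a barrier of 32.7 kcal/mol in electronic energy above the minimum at the reactant end of the path at B3LYP-D3(BJ)/def2-SVP in the gas phase. The blind forecast of 30.0 kcal/mol for the barrier in electronic energy above the minimum at the reactant end of the path at B3LYP-D3(BJ)/def2-SVP in the gas phase turned out 2.7 kcal/mol too low.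

As to the sequence of the two bonds, the blind forecast that the two bonds would change together along the path has the numbers leaning against it: the bond orders at the point before the saddle put the forming of C7-C3 ahead of the breaking of C8-C5, though not by enough on every measure for a firm call. The forecast that the path would run in one stage holds: the path runs in one stage.

Now look again at C7-C3 and C8-C5 on the other side of the saddle. The point at 96% of the stretch of the path in which the bonds change has an electronic energy at B3LYP-D3(BJ)/def2-SVP in the gas phase of 13.1 kcal/mol above the minimum at the reactant end of the path, with 1.59 Å for C7-C3 (bond order 0.93), 2.53 Å for C8-C5 (0.07). The path goes on beyond the point at 96% of that stretch: the energy there is still 13.1 kcal/mol above the minimum at the product end of the path. The calculation gives a 0.0 kcal/mol reaction energy in electronic energy between the minima at the two ends of the path at B3LYP-D3(BJ)/def2-SVP in the gas phase.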